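In the reactant `[H]/N=[C:9](/C)[O:8][CH:4]=O`, C9 carries a methyl group and a double bond to a nitrogen that bears one hydrogen, and its third bond goes to O8. O8 links C9 to C4, the carbon of a formyl group: C4 bears H4 and a doubly bonded oxygen. The whole step as drawn is `[H]/N=[C:9](/C)[O:8][CH:4]=O>>[H]/N=[CH:9]/C.O=[C:4]=[O:8]`. The bonds that change in this step: a carbon-hydrogen bond forms, a carbon-hydrogen bond breaks, a carbon-oxygen bond breaks and a carbon-oxygen single bond becomes a double bond; the members of its class, steps that start from one molecule, drawn from two public data sets and recomputed here, share this pattern. The sorting looks at the changing bonds and at which of them share an atom, at nothing beyond in the molecule; the members hold up to 9 non-hydrogen atoms.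

One molecule splits into two here. H4 is the atom that changes partners: C4-H4 breaks and C9-H4 forms, which puts on C9 a hydrogen from the other side of O8. C9-O8 breaks in the same step, and this is the bond that separates the two fragments. O8 stays on C4, and O8-C4 rises to a double bond. C9, O8, C4 and H4 are the reacting atoms, and at the saddle point they form a ring of four atoms. What is new in `[H]/N=[CH:9]/C` is the hydrogen on C9, which now bears the former H4, the methyl group and the double bond to nitrogen; what is new in `O=[C:4]=[O:8]` is the second double bond at C4.

Both barriers count from the minimum at the reactant end of the path, at B3LYP-D3(BJ)/def2-SVP in the gas phase, with geometries and harmonic frequencies of that level; in this class one molecule passes through the saddle point. Vibrations keep half a quantum each even at absolute zero: the zero-point energy; its change on the way to the saddle point goes into the barrier. This step's barrier: 54.4 kcal/mol in electronic energy, 50.5 kcal/mol with zero-point energy; the correction is -3.9 kcal/mol. 63 steps counted for the class: a median correction of -4.3 kcal/mol, four in five between -5.5 kcal/mol and -3.4 kcal/mol; this step's correction lies inside that range. On a further step of the class take 4.3 kcal/mol off the electronic barrier and keep a margin of 1.2 kcal/mol: that held in at least four of five counted steps. Here: 50.1 kcal/mol with the median correction, 50.5 kcal/mol by the calculation: 0.4 kcal/mol apart, inside the margin.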